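I start from the drawing, with the labels on the reacting atoms: `C(N[C@H](C(O)=O)[C@H](CC(=O)O)CCC)(=O)c1ccc(cc1)-[c:11]1[n:2][n:8][c:1]([n:9][n:7]1)C.[C@H]12[CH:3]=[CH:10][C@H](C1)CC2>>c1c(ccc([C@:11]23[N:7]=[N:9][C@@:1]([N:8]=[N:2]3)([C@@H:3]3[C@H:10]2[C@@H]2C[C@H]3CC2)C)c1)C(N[C@@H]([C@H](CC(O)=O)CCC)C(O)=O)=O`. On the left stands the substrate, with a benzene ring that carries an amide on one side. The amide leads to a chain with two carboxylic acid groups. On the other side the benzene ring is joined to C11 of a six-membered ring, which runs C11, N7, N9, C1, N8, N2 and holds four nitrogens. C1 opposite carries a methyl group. The second reactant is the norbornene, and its double bond lies between C10 and C3. On the right the two molecules are one. Two bonds form, C11-C10 and C1-C3. C10-C3 becomes single. In the product's drawing, N7-N9 and N8-N2 are double bonds, and C11-N7, C11-N2, N9-C1 and C1-N8 are single bonds.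

This is a cycloaddition of an alkene to a tetrazine, as far as the bicycle that still holds nitrogen.

What could be said of this step from the drawing? The forecaster was shown the structures, the bonds that change, the method and the questions, and no number. The forecaster reasoned that the four ring nitrogens would give the tetrazine a low-lying acceptor orbital. It also thought the ring would give up some stabilization, and it expected both partners to pay for having to distort. The forecaster thought the aryl group would activate the ring a little and the methyl group would deactivate it slightly. From these points the forecaster guessed one figure for the barrier.

The two new bonds were expected to differ. The forecaster reasoned that charge donated into C1 would spread onto the ring nitrogens and onto C11, where the aryl ring could help to stabilize it. It argued that C11 would have to pyramidalize while bearing a conjugated aryl group, and it thought this would make C11 slower to bond. The forecaster expected C1-C3 to be somewhat shorter than C11-C10 at the saddle point, and it guessed one length for each.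

Now to the calculation. The neural network potential OrbMol v2 gave both geometries and energies. The potential was built to copy ωB97M-V with def2-TZVPD. A small network trained on related steps at the potential's target DFT level corrected both geometries and energies. Numbers mean gas-phase electronic energy, counted from the two partners' complex.

The height of the step comes out as a 15.2 kcal/mol barrier. The blind forecast of 13.0 kcal/mol for the barrier lay 2.2 kcal/mol too low. For the step as a whole, the computation finds a reaction energy that comes to -21.9 kcal/mol from start to end of the path. Just one starting conformer and arrangement of the partners was followed.

Next comes the structure at the transition state, bond by bond. The charges and the Wiberg bond orders are those of GFN2-xTB. The two forming bonds show a C11-C10 bond order of 0.27 in the transition structure and a C1-C3 bond order of 0.30. The alkene carbons share a C10-C3 bond order of 1.52. The nitrogen pairs in the ring have an N7-N9 bond order of 1.56 and an N8-N2 bond order of 1.51. Around C11 the ring has a C11-N7 bond order of 1.22 and a C11-N2 bond order of 1.25. Around C1 the ring has an N9-C1 bond order of 1.22 and a C1-N8 bond order of 1.25.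

For the distances, the product gives the yardstick, with C11-C10 measuring 1.56 Å at the product end of the path and a C1-C3 distance of 1.55 Å at the end of the path. The new bond on the aryl side comes in with C11-C10 measuring 2.19 Å at the saddle point. The guess of 2.29 Å for C11-C10 was 0.10 Å too long. On the methyl side, the computed structure shows C1-C3 of length 2.15 Å at the saddle. The forecast of 2.19 Å for C1-C3 lay 0.04 Å too long.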